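On seeing `c1cccc2NC(/C(=C/[c:2]3[cH:6]c(O)c[c:5]([cH:3]3)[O:7][CH2:8][CH:1]=[CH2:9])c12)=O>>[CH:6]1=[C:2]([C@H:3]([C:5](=[O:7])C=C1O)[CH2:9][CH:1]=[CH2:8])/C=C1/C(Nc2ccccc21)=O`, the forecaster reasoned that the ring would give up its aromatic stabilisation in the product. This is the Claisen rearrangement of an allyl aryl ether.

The central ring of the reactant is a benzene ring with three substituents: a hydroxyl group, the allyl ether at C5 and, at C2, an alkene link to the oxindole unit. C3 is the ring carbon between C5 and C2, and it carries one hydrogen. The hydroxyl group stands on the ring carbon next to C6. The ether chain runs from O7 through C8 and C1 to C9, with a double bond between C1 and C9. In the product C3 is a saturated carbon that carries its hydrogen and the allyl group, and C5 is a ketone carbon. Two bonds change outright: C9-C3 forms and C8-O7 breaks. C1-C8 turns into a double bond and C9-C1 becomes single, so the allyl group is attached through the carbon that was its alkene end. O7-C5 rises to a double bond. C5-C3 and C2-C3 each drop to a single bond, and C6-C2 gains double-bond character.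

For the barrier, the forecaster reasoned from the parent aryl allyl ether, a compound without these substituents. It reasoned that the alkene at C2 should delocalise the developing dienone character through extended conjugation with the oxindole carbonyl. That help was expected to lower the barrier slightly. The forecaster mistakenly thought the hydroxyl group should have little direct effect on C3, though it stands para to C3 and donates to that carbon by resonance. The forecaster pictured a loose and dissociative transition state, with C8-O7 stretched before C9-C3 had properly formed. The forecaster expected C9-C3 to stay longer than C8-O7, because it thought carbon larger than oxygen and because the ring should resist giving up its aromatic character.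

OrbMol v2 (a neural network potential) yielded both geometries and energies. For the energies, barriers start from the minimum on the reactant side, in gas-phase electronic energy, except where stated. This step has a reaction energy that comes to 4.9 kcal/mol from one end of the path to the other. The climb comes out as a barrier of 36.2 kcal/mol. The blind forecast of 35.5 kcal/mol for the barrier came out 0.7 kcal/mol too low. The path was traced from a single starting conformer.

How far have the bonds changed at the transition state? For these numbers, GFN2-xTB gave the Wiberg bond orders. The two bonds that form and break appear as C9-C3 with a bond order of 0.36 at the saddle and C8-O7 with a bond order of 0.35. Within the ring the calculation finds C5-C3 with a bond order of 1.20, C2-C3 with a bond order of 1.21 and C6-C2 with a bond order of 1.52. At the oxygen and in the chain the same structure shows O7-C5 with a bond order of 1.40, C1-C8 with a bond order of 1.46 and C9-C1 with a bond order of 1.46.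

The lengths of the two main bonds finish the comparison. The ether bond has C8-O7 at 1.42 Å at the reactant end of the path and a C8-O7 distance of 2.03 Å in the transition structure. The forecast of 2.15 Å for C8-O7 lay 0.12 Å too long. The new carbon-carbon bond has a C9-C3 separation of 1.56 Å at the product end of the path and a C9-C3 distance of 2.15 Å at the transition state. The forecast of 2.35 Å for C9-C3 came out 0.20 Å too long. The potential stands in for ωB97M-V/def2-TZVPD. A fit to DFT on related steps lowered the energy of the saddle point by three tenths of a kcal/mol.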